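On seeing the structures, the forecaster thought of a ring closure in which a three-atom unit adds across a carbon-carbon double bond. The reaction is `C/[N+:8]([CH2-:5])=[CH:3]/C#N.C/[CH:1]=[CH:9]/C=O>>C[N:8]1[CH2:5][C@H:9](C=O)[C@@H:1](C)[C@@H:3]1C#N`. As to names, partner A is `[CH2-:5]/[N+:8](C)=[CH:3]\C#N`, which bears C3, C5 and N8, and partner B is `C/[CH:1]=[CH:9]/C=O`, which bears C1 and C9. In partner A the nitrogen N8 carries a methyl group and stands between two carbon ends: C5 is a methylene end with a formal negative charge, and C3 bears a hydrogen and the cyano group. In partner B the double bond joins C1, which bears a methyl group, to C9, which bears the formyl group. The bond C3-C1 forms and the bond C5-C9 forms, so a five-membered ring with one nitrogen closes. The approach considered is the exo one, with partner B in its s-trans shape.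

The forecaster reasoned that partner A would act as the nucleophile of the pair. It reasoned that the cyano group on C3 should take electron density out of partner A and make it react less readily. The methyl group on C1 was expected to make that carbon a weaker electrophile. The formyl group, in the forecaster's view, should still leave partner B a willing partner, so the barrier was expected to stay low, yet to lie above that of an unsubstituted pair.

On the geometry, the forecaster argued that C1 would be the electrophilic site of partner B. The bond C3-C1 should therefore be the shorter of the two contacts at the saddle point, and C5-C9 was expected to be the longer one. The forecaster assumed that the ring closure would release much energy over a low barrier. From this it inferred that the transition state should look like the reactants, with long contacts between the two molecules, and so the forecaster expected an early transition state.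

Now the calculation, beginning with the geometry. According to it, the path has a single stage, and the saddle point has a single imaginary frequency of 330i cm-1. The optimised structure shows C3-C1 at 2.33 Å at the transition state. On this contact, the forecast of 2.20 Å for C3-C1 was 0.13 Å too short, which counts as a hit. The other new bond appears as C5-C9 at 2.42 Å. The forecast of 2.42 Å for C5-C9 was exactly right, which counts as a hit. At the far end of the path stand C3-C1 at 1.54 Å at the product end of the path and C5-C9 at 1.54 Å.

How far the bonding itself has come is a question of bond orders, and here charges are IAO charges and bond orders are Wiberg bond orders in the IAO basis, at B3LYP-D3(BJ)/def2-SVP. By this count, C3-C1 has made 33% of its change in bond order at the transition state, and C5-C9 has made 26% of its change in bond order. Over both, the two forming bonds have made 29% of their change in bond order on average. The bond inside partner B is found as C1-C9 with a bond order of 1.50, and that of partner A as C5-N8 with a bond order of 1.41. Regarding the place of the saddle point along the path, the blind forecast that the transition state would be early holds: the transition state is early.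

The flow of charge between the molecules comes next: partner A has given up 0.16 e of charge at the transition state. The frontier orbitals can be set beside this, for which the gap from the HOMO of partner B to the LUMO of partner A at B3LYP-D3(BJ)/def2-SVP, 5.5 eV, is larger than the gap from the HOMO of partner A to the LUMO of partner B at B3LYP-D3(BJ)/def2-SVP, 3.6 eV.

There remain the energies, whose convention is this: barriers are counted from the separated molecules; unless something else is named they are given in electronic energy, in the gas phase, at M06-2X/def2-TZVP//B3LYP-D3(BJ)/def2-SVP. The ring closure comes with a reaction energy of -54.9 kcal/mol in electronic energy between the separate, relaxed molecules of the two sides at M06-2X/def2-TZVP//B3LYP-D3(BJ)/def2-SVP in the gas phase. At the level of the geometry the barrier can be taken apart: the 9.9 kcal/mol of electronic energy to distort partner A, the 7.5 kcal/mol of electronic energy to distort partner B and the electronic interaction energy of -19.2 kcal/mol between them add up to the barrier of -1.8 kcal/mol in electronic energy above the separated molecules at B3LYP-D3(BJ)/def2-SVP in the gas phase. Between the two molecules, the electronic distortion energy of partner B at B3LYP-D3(BJ)/def2-SVP in the gas phase, 7.5 kcal/mol, is smaller than that of partner A, 9.9 kcal/mol. The single-point energies then yield a barrier in electronic energy above the separated molecules at M06-2X/def2-TZVP//B3LYP-D3(BJ)/def2-SVP in the gas phase that comes to 1.0 kcal/mol. For the height of the barrier, the blind forecast of 8.0 kcal/mol for the barrier in electronic energy above the separated molecules at M06-2X/def2-TZVP//B3LYP-D3(BJ)/def2-SVP in the gas phase was 7.0 kcal/mol too high.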